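`COC(=O)[c:7]1o[cH:9][cH:3][cH:5]1.Fc1cc(F)cc([CH:8]=[O:4])c1`

Two new bonds, C9-C8 and C7-O4, have to be made in `COC(=O)[c:7]1o[cH:9][cH:3][cH:5]1.Fc1cc(F)cc([CH:8]=[O:4])c1>>COC(=O)[C@:7]12O[C@H:9]([CH:3]=[CH:5]1)[C@@H:8](c1cc(F)cc(F)c1)[O:4]2`. No bond breaks as drawn. In the furan ring of the ester, C7 carries the ester group and C9 carries a hydrogen, and both carbons stand next to the ring oxygen. C8 is the aldehyde carbon on the difluorophenyl ring, and O4 is its oxygen. The aldehyde thus bridges the furan ring across C7 and C9, and the ring oxygen stays bonded to both. Inside the former furan ring, C3-C5 rises to a double bond, while C9-C3 and C5-C7 each drop to a single bond. C8-O4 also drops to a single bond. At the transition state the reacting atoms form a ring of six atoms, and the shape is exo.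

The step drawn here, read from left to right, is a hetero-Diels-Alder reaction of a diene with a heterodienophile.

How high is the barrier of this step? From which starting point is it counted, and how far does the number move with the level of theory and the medium? As a convention, unless something else is named, barriers are counted from the separated molecules and given in electronic energy, in the gas phase, at ωB97M-V/def2-TZVP//B3LYP-D3(BJ)/def2-SVP. The calculation gives a 25.8 kcal/mol barrier at ωB97M-V/def2-TZVP//B3LYP-D3(BJ)/def2-SVP in the gas phase, in electronic energy, above the separated molecules. The two molecules also form a complex, a minimum at the reactant end of the path and a starting point of its own. The same saddle point then carries a 31.0 kcal/mol barrier at ωB97M-V/def2-TZVP//B3LYP-D3(BJ)/def2-SVP in the gas phase, in electronic energy, above the complex of the two partners.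

How far apart do the two zeros lie where the geometries were optimised? Counted from the complex of the two partners the barrier in electronic energy at B3LYP-D3(BJ)/def2-SVP in the gas phase is 7.7 kcal/mol higher than counted from the separated molecules. One caution: in a basis of this size each partner borrows the other's basis functions once the two are close, which lowers the complex and the transition state by a few kcal/mol against the separated molecules (basis-set superposition).

The next question concerns the method and the basis set, with the structures themselves held fixed. Side by side, the barrier in electronic energy above the separated molecules in the gas phase, always with the saddle point and the minima on both sides as optimised at B3LYP-D3(BJ)/def2-SVP, comes to 26.1 kcal/mol at B3LYP-D3(BJ)/def2-SVP, 30.2 kcal/mol at B3LYP-D3(BJ)/def2-TZVP, 28.1 kcal/mol at M06-2X/def2-TZVP, 29.9 kcal/mol at ωB97X-D/def2-TZVP and 25.8 kcal/mol at ωB97M-V/def2-TZVP. Beside that list stand the shifts against the level of the geometries. Going from B3LYP-D3(BJ)/def2-SVP to B3LYP-D3(BJ)/def2-TZVP//B3LYP-D3(BJ)/def2-SVP, in electronic energy in the gas phase, raises the barrier, counted from the separated molecules, by 4.1 kcal/mol. Likewise, going from B3LYP-D3(BJ)/def2-SVP to M06-2X/def2-TZVP//B3LYP-D3(BJ)/def2-SVP, in electronic energy in the gas phase, raises the barrier, counted from the separated molecules, by 2.0 kcal/mol. In the same way, going from B3LYP-D3(BJ)/def2-SVP to ωB97X-D/def2-TZVP//B3LYP-D3(BJ)/def2-SVP, in electronic energy in the gas phase, raises the barrier, counted from the separated molecules, by 3.8 kcal/mol.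

What does a surrounding medium do to the number? For the first of two solvents, the barrier, counted from the separated molecules, moves by 0.9 kcal/mol on the way from the gas phase into a conductor-like polarizable continuum model of acetonitrile, at B3LYP-D3(BJ)/def2-SVP, in electronic energy: the two values count as about the same. With the second model of that solvent, the barrier, counted from the separated molecules, moves by 0.3 kcal/mol on the way from the gas phase into the SMD (solvation model based on density) continuum model of acetonitrile, at B3LYP-D3(BJ)/def2-SVP, in electronic energy: the two values count as about the same. For the other solvent, the barrier, counted from the separated molecules, moves by 0.5 kcal/mol on the way from the gas phase into a conductor-like polarizable continuum model of toluene, at B3LYP-D3(BJ)/def2-SVP, in electronic energy: the two values count as about the same. With its second model, the barrier, counted from the separated molecules, moves by 0.7 kcal/mol on the way from the gas phase into the SMD (solvation model based on density) continuum model of toluene, at B3LYP-D3(BJ)/def2-SVP, in electronic energy: the two values count as about the same.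

Where does the step lead? The path has a reaction energy of 21.0 kcal/mol at B3LYP-D3(BJ)/def2-SVP in the gas phase, in electronic energy, between the minima at the two ends of the path. The step shows a reaction energy of 11.9 kcal/mol at ωB97M-V/def2-TZVP//B3LYP-D3(BJ)/def2-SVP in the gas phase, in electronic energy, between the minima at the two ends of the path.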